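`N#CC[N:6]=[N+:8]=[N-:5].C/[CH:3]=[CH:2]/CO`

The bonds to be made are N6-C3 and N5-C2, in the reaction as drawn: `N#CC[N:6]=[N+:8]=[N-:5].C/[CH:3]=[CH:2]/CO>>C[C@@H:3]1[N:6](CC#N)[N:8]=[N:5][C@H:2]1CO`. As drawn, from left to right, this step is a 1,3-dipolar cycloaddition of an azide to an alkene. The azide, `N#CC[N:6]=[N+:8]=[N-:5]`, is a chain of three nitrogens, N6, N8 and N5, with a formal positive charge on the central N8 and a formal negative charge on the terminal N5. N6, the other end of the chain, carries a methylene group that bears the cyano group. The alkene, `C/[CH:3]=[CH:2]/CO`, has its double bond between C3 and C2, with the two substituents trans as drawn: a methyl group on C3 and a hydroxymethyl group on C2, and one hydrogen on each of these carbons. The product, `C[C@@H:3]1[N:6](CC#N)[N:8]=[N:5][C@H:2]1CO`, is a single molecule with a five-membered ring of N6, N8, N5, C2 and C3. On the product side, N6-C3 and N5-C2 are new. N6-N8 drops to a single bond, and C3-C2 drops to a single bond. No pair of atoms bonded on the reactant side is parted in the product, and neither formal charge remains. C3 and C2 are stereocentres in the product, each drawn with a defined configuration. The comparison is of electronic energies in the gas phase; reaction energies are differences between the separate, relaxed molecules of the two sides; the two levels differ in how the energy is computed, not in the structures: the geometries are those of B3LYP-D3(BJ)/def2-SVP. This step's reaction energy is -35.0 kcal/mol at B3LYP-D3(BJ)/def2-SVP and -28.1 kcal/mol at B3LYP-D3(BJ)/def2-TZVP: the reaction energy shifts by +6.9 kcal/mol. Among the 636 steps counted for this class, the shift has a median of +6.8 kcal/mol, eight of ten from +6.1 kcal/mol to +8.1 kcal/mol; this step, one of those counted, lies inside that span. As to a further step of the class, the estimate of the reaction energy at B3LYP-D3(BJ)/def2-TZVP is the value at B3LYP-D3(BJ)/def2-SVP plus 6.8 kcal/mol, allowing 1.3 kcal/mol, that span's farthest reach from its median; such a margin covers the move from one level to the other and says nothing of the error left at the second. This step by the rule: -35.0 kcal/mol plus 6.8 kcal/mol comes to -28.2 kcal/mol; at B3LYP-D3(BJ)/def2-TZVP the calculation gives -28.1 kcal/mol, a gap of 0.1 kcal/mol, inside the margin.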